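What sits on the atoms that are about to react? The azide `C[N:4]=[N+:8]=[N-:5]` has a methyl group on N4, N8 in the middle and N5 at the open terminal end. The alkene `CCC(=O)/[CH:6]=[CH:7]\C` carries the propanoyl group on C6 and a methyl group on C7, the two groups cis as drawn, with one hydrogen on each of these two carbons.

Which bonds can form? Each end of the azide can go to either alkene carbon, and that is the whole fork. On the propanoyl-bearing carbon at substituted nitrogen path, N4-C6 and N5-C7 form: `C[N:4]=[N+:8]=[N-:5].CCC(=O)/[CH:6]=[CH:7]\C>>CCC(=O)[C@H:6]1[N:4](C)[N:8]=[N:5][C@H:7]1C`. On the propanoyl-bearing carbon at terminal nitrogen path, N4-C7 and N5-C6 form: `C[N:4]=[N+:8]=[N-:5].CCC(=O)/[CH:6]=[CH:7]\C>>CCC(=O)[C@@H:6]1[N:5]=[N:8][N:4](C)[C@@H:7]1C`. On either path C6-C7 drops to a single bond, N4-N8 drops to a single bond, and a ring of five atoms closes. The two rings differ in which carbon stands next to the nitrogen with the methyl group: C6 in `CCC(=O)[C@@H:6]1[C@H:7](C)[N:5]=[N:8][N:4]1C`, C7 in `CCC(=O)[C@@H]1N=NN(C)[C@@H]1C`.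

What should the structures alone lead one to expect? The forecaster reasoned that the filled orbital of the azide would meet the empty orbital of the alkene. The forecaster expected that the filled orbital would be largest on N4. The forecaster thought that the carbonyl would polarise the empty orbital toward C7. The best match should then pair N4 with C7 and N5 with C6. The forecaster expected that the propanoyl-bearing carbon at terminal nitrogen path would have the lower barrier. The forecaster judged the width of the gap between the two barriers in advance.

Read every energy as electronic energy at ωB97M-V/def2-TZVP on geometries from B3LYP-D3(BJ)/def2-SVP in the gas phase unless the sentence names something else, and every barrier as measured from the separated molecules. Turning to the two barriers, the blind forecast that the propanoyl-bearing carbon at terminal nitrogen path would have the lower barrier holds: the barrier in electronic energy above the separated molecules at ωB97M-V/def2-TZVP//B3LYP-D3(BJ)/def2-SVP in the gas phase on the propanoyl-bearing carbon at terminal nitrogen path, 15.9 kcal/mol, is lower than that on the propanoyl-bearing carbon at substituted nitrogen path, 19.1 kcal/mol. The blind forecast of 3.0 kcal/mol for the gap by which the propanoyl-bearing carbon at terminal nitrogen path would lie below the other, both barriers taken in electronic energy above the separated molecules at ωB97M-V/def2-TZVP//B3LYP-D3(BJ)/def2-SVP in the gas phase, came out 0.2 kcal/mol too small, which counts as a hit.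

How do the two paths stand against each other? Set side by side, the barrier in electronic energy above the separated molecules at ωB97M-V/def2-TZVP//B3LYP-D3(BJ)/def2-SVP in the gas phase of the propanoyl-bearing carbon at terminal nitrogen path lies 3.2 kcal/mol below that of the propanoyl-bearing carbon at substituted nitrogen path. The propanoyl-bearing carbon at terminal nitrogen path is favoured over the propanoyl-bearing carbon at substituted nitrogen path, of the paths computed.

What do the two transition states look like? In each, the reacting atoms form a ring of five atoms, and the non-reacting carbonyl group on C6 is s-cis, its oxygen on the same side of its bond to C6 as the double bond. The next question is how far the new bonds have come. Bond orders are Wiberg bond orders in the IAO basis, at B3LYP-D3(BJ)/def2-SVP. In the path that joins C6 to N4, N4-C6 has covered 32% of the way to its product bond order at the transition state of the propanoyl-bearing carbon at substituted nitrogen path, and N5-C7 has covered 45% of the way to its product bond order. In the path that joins C6 to N5, N4-C7 has covered 39% of the way to its product bond order at the transition state of the propanoyl-bearing carbon at terminal nitrogen path, and N5-C6 has covered 32% of the way to its product bond order.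

Where on the way from reactants to ring do the two saddle points stand? Counting both new bonds at once, the mean share of their change in bond order that the two forming bonds have made at the transition state of the propanoyl-bearing carbon at substituted nitrogen path, 39%, and that at the transition state of the propanoyl-bearing carbon at terminal nitrogen path, 35%, are about the same. Placed on the path as a whole, the transition state is early in both paths.

How evenly are the two new bonds shared out at each saddle point? For that balance, the synchronicity at the transition state of the propanoyl-bearing carbon at terminal nitrogen path, 0.90, is larger than that at the transition state of the propanoyl-bearing carbon at substituted nitrogen path, 0.84.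

What of the two rings at the far end? Comparing the finished products with the starting molecules, the reaction energy in electronic energy between the separate, relaxed molecules of the two sides at ωB97M-V/def2-TZVP//B3LYP-D3(BJ)/def2-SVP in the gas phase on the propanoyl-bearing carbon at substituted nitrogen path, -30.3 kcal/mol, and that on the propanoyl-bearing carbon at terminal nitrogen path, -31.0 kcal/mol, are about the same.

And the barriers from the method that supplied the geometries? The barrier in electronic energy above the separated molecules at B3LYP-D3(BJ)/def2-SVP in the gas phase on the propanoyl-bearing carbon at substituted nitrogen path, 13.9 kcal/mol, is higher than that on the propanoyl-bearing carbon at terminal nitrogen path, 10.3 kcal/mol.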